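`CC(C)[CH2:3][C:7][O:2]C`

The bonds to track are H3-C7 and H3-C3, in `CC(C)[CH2:3][C:7][O:2]C>>CC(C)/[CH:3]=[CH:7]/[O:2]C`. The step drawn here, read from left to right, is a 1,2-shift of hydrogen in a singlet carbene. On the left sits a methoxy carbene: C7 has just two bonded neighbours, O2 of the methoxy group and C3, and carries no hydrogen. C3 is a methylene carbon holding H3 and a second hydrogen, and it is also bonded to the central carbon of an isopropyl group. On the right sits an enol ether, with the methoxy and isopropyl groups drawn trans across the new double bond. H3 passes from C3 to C7: H3-C7 is the new bond, H3-C3 is gone, and each of these two carbons ends up with one hydrogen. C3-C7 rises to a double bond. All energies are electronic energies in the gas phase; the geometries come from B3LYP-D3(BJ)/def2-SVP and stay the same at both levels; by reaction energy is meant the difference between the reactant and the product, each at its lowest located minimum. From M06-2X/def2-TZVP to ωB97M-V/def2-TZVP this step's reaction energy goes from -49.1 kcal/mol to -46.6 kcal/mol; the shift is +2.5 kcal/mol. Within the class, over 117 counted steps, the median shift is +2.5 kcal/mol, with eight of ten between +1.8 kcal/mol and +3.1 kcal/mol; among those counted, this step lies inside that span. For a further step in this class, add 2.5 kcal/mol to its reaction energy at M06-2X/def2-TZVP to estimate the one at ωB97M-V/def2-TZVP, give or take 0.7 kcal/mol, that span's farthest reach from its median; the margin is on the shift between the two levels alone, not on how accurate either level is. Worked on this step, -49.1 kcal/mol plus 2.5 kcal/mol makes -46.6 kcal/mol: the value at ωB97M-V/def2-TZVP, to the tenth.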